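I start with the frontier orbitals of the two molecules in `C1[CH:3]=[CH:2][CH:6]=[CH:4]1.C[C:5](C)=[S:9]>>C[C:5]1(C)[C@H:3]2C[C@H:4]([CH:6]=[CH:2]2)[S:9]1`. Partner A is `[CH:2]1=[CH:3]C[CH:4]=[CH:6]1`, which bears C2, C3, C4 and C6, and partner B is `C[C:5](C)=[S:9]`, which bears C5 and S9. The filled levels are my starting point, and I note the HOMO of partner A at -6.0 eV at B3LYP-D3(BJ)/def2-SVP and the HOMO of partner B at -5.8 eV at B3LYP-D3(BJ)/def2-SVP. For the empty levels I note the LUMO of partner A at -0.6 eV at B3LYP-D3(BJ)/def2-SVP and the LUMO of partner B at -1.9 eV at B3LYP-D3(BJ)/def2-SVP. Which pairing of a filled orbital with an empty one has the narrower gap? The gap from the HOMO of partner A to the LUMO of partner B at B3LYP-D3(BJ)/def2-SVP, 4.1 eV, is smaller than the gap from the HOMO of partner B to the LUMO of partner A at B3LYP-D3(BJ)/def2-SVP, 5.2 eV. I commit to that and turn to the drawing.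

As drawn, from left to right, this step is a hetero-Diels-Alder reaction of a diene with a thiocarbonyl compound.

What must change? Two bonds must form: C3-C5 and C4-S9. C5-S9 drops to a single bond. C3-C2 and C6-C4 each drop to a single bond. C2-C6 rises to a double bond. Now the neighbours. C5 carries two methyl groups. S9 is bonded to C5 alone. C3 and C4 each bear one hydrogen, and both are bonded to the methylene carbon of the ring. C2 and C6 are joined by a single bond as drawn.

That leaves me with open questions. How long are the new bonds at the transition state? How far has each one come? Where does the transition state lie? How high is the climb?

I need one convention before I go on: bond orders are Wiberg bond orders in the IAO basis and charges are IAO charges, at B3LYP-D3(BJ)/def2-SVP. I go to the saddle point now. It carries a single imaginary frequency of 355i cm-1. The optimised structure has 2.24 Å for C3-C5 and 2.55 Å for C4-S9 at the transition state. For the new bonds I take C3-C5 with a bond order of 0.36 and C4-S9 with a bond order of 0.32. Inside the ring I read C2-C6 with a bond order of 1.37, C3-C2 with a bond order of 1.45 and C6-C4 with a bond order of 1.49. Partner B shows C5-S9 with a bond order of 1.45.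

Which new bond has come further? C3-C5 and C4-S9 are about equally far along at the transition state. I want the figure as well. On average the two forming bonds stand at 35% of their change in bond order at the transition state. Where between reactant and product does this point lie? The transition state is early. Is there an intermediate on the way? Along the path the bonds change in one stage.

Which partner gives electrons? Partner A has given up 0.16 e of charge at the transition state, and partner B has taken up 0.16 e of charge at the transition state.

Now the energies. I fix the convention: read every energy as electronic energy at ωB97M-V/def2-TZVP on geometries from B3LYP-D3(BJ)/def2-SVP in the gas phase unless the sentence names something else, and every barrier as measured from the separated molecules. The calculation gives a barrier above the separated molecules, in electronic energy at ωB97M-V/def2-TZVP//B3LYP-D3(BJ)/def2-SVP in the gas phase that comes to 10.4 kcal/mol. Where does the step end? It ends with a reaction energy of -27.9 kcal/mol between the separate, relaxed molecules of the two sides, in electronic energy at ωB97M-V/def2-TZVP//B3LYP-D3(BJ)/def2-SVP in the gas phase.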